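`N[C:13](=[O:10])[C@@H:8]1[NH:4][CH2:7]1>>[H]/[N:4]=[CH:8]/[CH2:7][O+:10]=[C-:13]N` is the first reaction, and `O=C1C[CH2:2][C@@H:11]1[OH:9]>>O=C(C[CH3:2])[CH:11]=[O:9]` is the second reaction. Between the aziridine amide that comes apart into an open chain and the hydroxy cyclobutanone that opens to a keto aldehyde, which one has the higher barrier in electronic energy, and does that gap stay open in free energy?

Start with the first reaction and read the starting material like the label on a bottle. It is an aziridine, a three-membered ring of one nitrogen and two carbons. N4 is the ring nitrogen and carries one hydrogen. C7 is the ring methylene, with two hydrogens. C8 is the third ring atom, with one hydrogen and the one substituent on the ring, a primary amide. That amide hangs from C8 through its carbonyl carbon C13. O10 is the carbonyl oxygen, and the amino group on C13 carries two hydrogens and no label. C8 is a stereocentre in the drawing.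

Two bonds break here and one forms. C7-N4 breaks, and the ring is open. C13-C8 breaks, and the amide carbon comes off the ring carbon that carried it. O10-C7 forms, and the old ring methylene has the amide oxygen as its new neighbour. C8-N4 rises to a double bond, and the two atoms that sat side by side in the ring are now an imine. C13 and O10 are drawn with a double bond on both sides of the arrow.

Walk along the product from one end: N4 with its hydrogen, doubly bonded to C8, then the methylene C7, then O10, then C13 with its amino group. The drawing puts a formal plus on O10 and a formal minus on C13, and the starting material has no formal charge anywhere. What is new at the end is an open chain with an imine at one end, an oxygen link through C7, and a pair of opposite charges. The three-membered ring, the amide and the stereocentre at C8 are gone. Every hydrogen stays where it started: two on the amino nitrogen, one on N4, one on C8, two on C7. That makes six bonds to hydrogen on each side of the arrow, and the reacting bonds include none of them. At the saddle point the reacting atoms form a ring of five atoms, the five labelled ones.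

The second reaction starts from a cyclobutanone, a four-membered ring of four carbons, one of them a ketone carbon. C11 sits next to the ketone carbon and bears the hydroxy group, oxygen O9 with hydrogen H9, along with one hydrogen of its own. C2 is the ring methylene on the other side of C11. The fourth ring atom is an unlabelled methylene between C2 and the ketone carbon. C11 is a stereocentre in the drawing.

Here too two bonds break and one forms. C11-C2 breaks, and the ring is open. O9-H9 breaks, and the hydrogen leaves the oxygen. C2-H9 forms, and that hydrogen lands on the carbon at the open end of the new chain. O9-C11 rises to a double bond, and the alcohol carbon is now an aldehyde carbon. The ketone group keeps its drawn double bond throughout.

Walk along this product too: C2 as a methyl end with three hydrogens, then a methylene, then the ketone carbon, then C11 with its hydrogen and its double bond to O9. The chain ends as a ketone right beside an aldehyde, with no formal charge anywhere. The four-membered ring, the alcohol and the stereocentre at C11 are gone. Six bonds to hydrogen stand on each side of the arrow here as well, but one of them has changed partners: the former H9 sits on C2 at the end. At the saddle point the reacting atoms form a ring of four atoms: H9, O9, C11 and C2.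

Lay the two drawings side by side. Each shows one neutral molecule with a small ring and a carbonyl group, and each ends as one open chain with a new double bond at a former ring atom. In each, two bonds break and one forms. They part in other ways too: a nitrogen in the ring of the first reaction and carbon alone in the second, three ring atoms against four, an amide against a ketone and an alcohol, formal charges in one product and none in the other.

Counting the atoms at the changing bonds in both drawings, in the second reaction a hydrogen is among the atoms whose bonds form or break, in the first reaction none is; both start from one molecule and end as one; the two are paired because their electronic barriers lie within 5.0 kcal/mol, their heavy atoms within three, they share no molecule and are not of one class. Each barrier is counted from the minimum at the reactant end of the path; all stand at ωB97M-V/def2-TZVP on geometries from B3LYP-D3(BJ)/def2-SVP in the gas phase. Zero-point and thermal terms come from a frequency calculation at B3LYP-D3(BJ)/def2-SVP, at 298.15 K. The barrier of the first reaction, kind by kind, in kcal/mol: 80.3 (electronic energy), 77.3 (with zero-point energy), 77.4 (enthalpy), 77.3 (free energy, harmonic, 1 atm), 77.3 (free energy, low modes after Grimme, 1 M). From electronic energy to free energy, the second reaction's barrier in kcal/mol reads 81.5 (electronic energy), 76.8 (zero-point energy added), 76.7 (enthalpy), 76.8 (free energy, harmonic, 1 atm), 77.0 (free energy, low modes after Grimme, 1 M).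

Each left side of the arrow shows a single molecule on its own. From 1 atm to 1 M neither free-energy barrier moves: in each reaction one species becomes one saddle point. The low modes' treatment after Grimme moves the first reaction's barrier by about 0.0 and the second's by about +0.1 kcal/mol in the last step, apart from the standard state.

In electronic energy the second reaction's barrier is the higher by 1.2 kcal/mol; in free energy (low modes after Grimme, 1 M) the two lie within 1.0 kcal/mol of each other: the gap has closed to within that mark. Zero-point energy gives +1.7, the step to enthalpy +0.2, the step to free energy -0.2 and the last step -0.2 kcal/mol to the first reaction's barrier less the second's: in sum +1.5 kcal/mol, from -1.2 kcal/mol in electronic energy to +0.3 kcal/mol in free energy (low modes after Grimme, 1 M); a plus raises the first reaction's barrier against the second's. The largest of the four parts is that of zero-point energy; in 74 of every 100 pairs of this kind (a hydrogen at the changing bonds in one reaction alone; both from one molecule to one) drawn as this one is, computed alike, in which one step leads at all, the same step leads. With zero-point energy the second reaction's barrier changes by -4.7 and the first reaction's by -3.0 kcal/mol: the lower step, by 1.7 kcal/mol, is the second reaction's.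

O9-H9 is the hydroxy bond of the second reaction, and it sits on the oxygen that hangs from ring carbon C11. Above 2,500 cm-1 the first reaction has six modes in the reactant and six at the saddle point, the second six and five; in both the first count equals the number of bonds to hydrogen atoms; O9-H9, the one bond to hydrogen that breaks in the second reaction, stands beside one such mode that is missing at its saddle point; the first reaction has no bond to hydrogen that breaks and keeps every such mode. Each drawn bond to hydrogen has its stretch, and beside the stretches stands everything else: the modes above 2,500 cm-1 move the first reaction's barrier by -0.6 and the second's by -5.6 kcal/mol: the second reaction's part is the lower by 5.0 kcal/mol; all other modes together move the first's by -2.4 and the second's by +0.9 kcal/mol. For the aziridine amide and the hydroxy cyclobutanone as drawn, as in 79 of 100 pairs of this kind, the reaction with a hydrogen among the atoms whose bonds form or break has the lower zero-point step; this share is counted over all pairs of the kind, and asks only which zero-point step is the lower. The modes above 2,500 cm-1 are the stretches of the bonds to hydrogen; in the second reaction the hydrogen whose bond breaks has no such stretch at the saddle point, and that stretch's zero-point energy comes off the barrier; all other modes together take back 3.3 kcal/mol of the 5.0 kcal/mol that the modes above 2,500 cm-1 put between the two zero-point steps.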